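Which bonds have to be made and broken in `CCC[C:6](=[CH2:4])[CH2:3][Se@:7](C)=[O:5]>>CCC[C:6]([CH2:4][O:5][Se:7]C)=[CH2:3]`? C4-O5 forms and C3-Se7 breaks. As drawn, from left to right, this step is a [2,3]-sigmatropic rearrangement of an allylic sulfoxide or selenoxide (the Mislow-Evans type). What are you looking at on the left? It is an allyl methyl selenoxide, `[CH2:4]=[C:6](CCC)[CH2:3][Se@:7](C)=[O:5]`. Se7 carries a methyl group, the doubly bonded oxygen O5 and the methylene carbon C3, and the drawing gives this selenium a defined configuration. C3 is joined to C6, and C6 bears a propyl group and a double bond to the terminal methylene carbon C4. What sits on the two carbon ends of the allyl unit? On C3 and C4 you find two hydrogens each, and neither carries a further carbon group. Now trace the chain from C4 through C6, C3 and Se7 to O5. It has five atoms, and the new bond joins its two ends. At the saddle point these reacting atoms form a ring of five atoms. What becomes of the other bonds along the chain? C6-C3 rises to a double bond, C4-C6 drops to a single bond, and Se7-O5 drops to a single bond. The propyl group and the methyl group on selenium are bonded to the reacting atoms but take no part in these changes. What is new in `[CH2:3]=[C:6](CCC)[CH2:4][O:5][Se:7]C`? C3 is now the terminal methylene carbon of the alkene, C4 bears O5, and Se7 holds just O5 and its methyl group, with no configuration drawn.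

Geometries from B3LYP-D3(BJ)/def2-SVP; on them electronic energies in the gas phase, barriers from the reactant at its lowest located minimum. At B3LYP/def2-SVP this step's barrier is 10.7 kcal/mol, at B3LYP-D3(BJ)/def2-SVP 10.5 kcal/mol: a move by -0.2 kcal/mol. For that change the class's median is -0.8 kcal/mol over 99 steps computed alike; eight of ten lie between -1.5 kcal/mol and +0.1 kcal/mol; this step lies inside that span. The barrier at B3LYP/def2-SVP with the class's median added came within 0.9 kcal/mol of the barrier at B3LYP-D3(BJ)/def2-SVP in eight of ten or more of these steps: allow for as much on a next step of the class. For this step the sum is 9.9 kcal/mol and the barrier at B3LYP-D3(BJ)/def2-SVP 10.5 kcal/mol: 0.6 kcal/mol apart, within the allowance; taken as it is, the barrier at B3LYP/def2-SVP misses that at B3LYP-D3(BJ)/def2-SVP by 0.2 kcal/mol; this step is itself among the 99 steps counted. With the geometries unchanged, a better level, ωB97M-V/def2-TZVP, gives this step a barrier of 18.7 kcal/mol.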